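Let us look at what we have drawn: `O=[C:8]1[O:3][CH2:1][C@H:9]1OC(F)(F)F`, a four-membered ring with a carbonyl group in it. C8 carries the carbonyl oxygen and is bonded to O3 in the ring. C9, next door, carries a hydrogen and the trifluoromethoxy group. C1 is a methylene end bonded to O3. On the other side of the arrow we write `O=[C:8]=[CH:9]OC(F)(F)F` and `[CH2:1]=[O:3]`. Two bonds break: C9-C1 and O3-C8. C9-C8 rises to a double bond, and so does C1-O3.

How high is the pass, and where do the two fragments end up? The forecaster reasoned that opening the small ring should ease the climb. It thought the trifluoromethoxy group would do little to help the saddle point. The forecaster assumed that the step would have no donor group to assist it. On the energy balance, one would expect two strong sigma bonds to be traded for two pi bonds. The forecaster thought the ketene would be a relatively high-energy product. It concluded that the products should lie above the reactant.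

Now we turn to the calculation. What follows is electronic energy at ωB97M-V/def2-TZVP on geometries from B3LYP-D3(BJ)/def2-SVP in the gas phase wherever nothing else is named, with each barrier counted from the reactant at its lowest located minimum. For the climb, the calculation finds a barrier in electronic energy above the reactant at its lowest located minimum at ωB97M-V/def2-TZVP//B3LYP-D3(BJ)/def2-SVP in the gas phase that comes to 58.8 kcal/mol. The blind forecast of 45.0 kcal/mol for the barrier in electronic energy above the reactant at its lowest located minimum at ωB97M-V/def2-TZVP//B3LYP-D3(BJ)/def2-SVP in the gas phase lies 13.8 kcal/mol under the calculated value. For the far side of the step we have a 44.1 kcal/mol reaction energy in electronic energy between the separate, relaxed molecules of the two sides at ωB97M-V/def2-TZVP//B3LYP-D3(BJ)/def2-SVP in the gas phase. On the balance between the two sides, the blind forecast of 12.0 kcal/mol for the reaction energy in electronic energy between the separate, relaxed molecules of the two sides at ωB97M-V/def2-TZVP//B3LYP-D3(BJ)/def2-SVP in the gas phase lies 32.1 kcal/mol under the calculated value.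

Now we leave the structures alone and ask what other levels say of the same saddle point. With the saddle point and the minima on both sides kept as optimised at B3LYP-D3(BJ)/def2-SVP, the barrier in electronic energy above the reactant at its lowest located minimum in the gas phase comes to 54.3 kcal/mol at B3LYP-D3(BJ)/def2-SVP, 54.9 kcal/mol at B3LYP/6-31G(d), 58.9 kcal/mol at M06-2X/6-311+G(d,p), 61.9 kcal/mol at M06-2X/6-31G(d) and 58.8 kcal/mol at ωB97M-V/def2-TZVP. We then measure each entry against the level that produced the geometries, one line at a time on the board. In electronic energy in the gas phase, the change from B3LYP-D3(BJ)/def2-SVP to B3LYP/6-31G(d)//B3LYP-D3(BJ)/def2-SVP moves the barrier, counted from the reactant at its lowest located minimum, by 0.7 kcal/mol, which counts as about the same. Next in the column, in electronic energy in the gas phase, the change from B3LYP-D3(BJ)/def2-SVP to M06-2X/6-31G(d)//B3LYP-D3(BJ)/def2-SVP raises the barrier, counted from the reactant at its lowest located minimum, by 7.7 kcal/mol. And to close the column, in electronic energy in the gas phase, the change from B3LYP-D3(BJ)/def2-SVP to M06-2X/6-311+G(d,p)//B3LYP-D3(BJ)/def2-SVP raises the barrier, counted from the reactant at its lowest located minimum, by 4.6 kcal/mol.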